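The reaction as drawn is `n1c(c(c(C2CCNCC2)cc1-c1c(O)cccc1OCC1CC1)[C:5]#[CH:4])N.[N+:6](=[N:9]C1CCCCC1)=[N-:7]>>C1CCCC([n:9]2[n:6][n:7][c:5]([cH:4]2)-c2c(C3CCNCC3)cc(-c3c(cccc3O)OCC3CC3)nc2N)C1`. The substrate carries its alkyne on a ring that bears an amino group and a piperidinyl group. C5 is the alkyne carbon joined to that ring, and C4 is the terminal carbon with its hydrogen. The cyclohexyl azide is a chain of three nitrogens: N9 bears the cyclohexyl group, N6 stands in the centre with a formal positive charge, and N7 at the end has a formal negative charge. In the product, C4-N9 and C5-N7 are new bonds, and C4, C5, N9, N6 and N7 make up a triazole ring.

The drawing shows a cycloaddition of an azide to a terminal alkyne that gives the 1,4-triazole.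

How high should the barrier be? The forecaster had the structures, the bonds that change, the method and the questions, but no number. The forecaster reasoned that bending the azide and the alkyne out of linearity would be the main cost. It thought that early orbital overlap would repay this only in part. The forecaster judged that the alkyne would have no strong activating acceptor. It expected mild polarisation from the ring nitrogen and slight help from conjugation with the ring. The forecaster expected the amino and piperidinyl groups to impede approach to C5 a little. The forecaster concluded with one figure for the barrier.

How long should the forming bonds be at the saddle point? The forecaster expected the cyclohexyl-bearing N9 to meet C4 with ease. It reasoned that the slim terminal N7 could approach C5 closely. The forecaster thought that the terminal nitrogen would bend in readily, and that this would favour a slightly shorter C5-N7. It argued that the aryl group at C5 would favour earlier bonding at C4, so the difference between the two bonds should be small. The forecaster concluded with one length for each bond, and C5-N7 was to be the shorter of them.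

Now the energy of the step.

Behind both energies and geometries stands OrbMol v2 (a neural network potential). The potential mimics ωB97M-V/def2-TZVPD. A small network taught on related steps at the potential's target DFT level corrected geometries and energies alike. The zero is the complex of both partners, in gas-phase electronic energy. The step has a 32.8 kcal/mol barrier. The blind forecast of 23.0 kcal/mol for the barrier lies 9.8 kcal/mol under the calculated value. For the step as a whole the calculation shows a reaction energy that comes to -59.1 kcal/mol, from one end of the path to the other. The start is one located arrangement of the partners, in one conformer, which need not be the lowest.

What do the bonds look like at the transition state? Bond orders (Wiberg) and charges stem from GFN2-xTB. The two forming bonds show a C4-N9 bond order of 0.28 at the saddle and a C5-N7 bond order of 0.26. The alkyne has a C4-C5 bond order of 2.50. The azide chain has an N9-N6 bond order of 1.46 and an N6-N7 bond order of 2.08.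

What are the lengths? The product has a C4-N9 distance of 1.35 Å at the product end and C5-N7 at 1.36 Å in the path's last minimum. The saddle point comes next, and its structure has C4-N9 measuring 2.10 Å at the transition state. The forecast of 2.19 Å for C4-N9 is 0.09 Å longer than the calculated value. The partner bond stands with C5-N7 at 2.17 Å in the transition structure. On this bond, the guess of 2.14 Å for C5-N7 is 0.03 Å shorter than the calculated value. The guess that C5-N7 would be the shorter of the two forming bonds did not hold.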